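`N#CC[C:9]#[N+:3][S-:7].CC/[CH:1]=[CH:8]/C=O`

The bonds to be made are C9-C8 and S7-C1, and both can be read off the reaction as drawn: `N#CC[C:9]#[N+:3][S-:7].CC/[CH:1]=[CH:8]/C=O>>CC[C@@H:1]1[S:7][N:3]=[C:9](CC#N)[C@H:8]1C=O`. No bond breaks outright: C8-C1 drops to a single bond, and C9-N3, drawn triple on the left, is drawn double on the right. As drawn, from left to right, this step is a 1,3-dipolar cycloaddition of a nitrile sulfide to an alkene.

The first partner offers a chain of three atoms, C9, N3 and S7, with a formal plus charge on N3 and a formal minus charge on S7. C9 carries the cyanomethyl group, whose own cyano group stays untouched in the drawing. The other partner offers the two alkene carbons: C1 carries the ethyl group and C8 carries the formyl group. The labels fix the pairing, with S7 going to the ethyl-bearing carbon and C9 going to the formyl-bearing carbon. Three atoms of one partner and two of the other make up the five-membered ring of the product, which holds one sulfur, one nitrogen and three carbons, and no formal charge remains. C1 and C8 are stereocentres in the drawn product.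

What is left open is how the path runs. How high is its crest, and where on the path does it stand? Do the two new bonds change in one go, or one after the other? And what is the energy of the whole step?

The numbers need two conventions. Unless something else is named, an energy here is an electronic energy at B3LYP-D3(BJ)/def2-SVP in the gas phase, and a barrier is counted from the complex of the two partners. The charges are IAO charges and the bond orders are of Wiberg's kind, in the IAO basis.

The place to begin is the pair of gaps between the partners, from C9 to C8 and from S7 to C1, at the start of the stretch. In the calculation, 2% into the stretch of the path in which the bonds change, the electronic energy at B3LYP-D3(BJ)/def2-SVP in the gas phase stands at 4.0 kcal/mol above the complex of the two partners; C9-C8 is 2.78 Å long (bond order 0.03), S7-C1 is 2.97 Å long (0.09).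

Next comes the crest of the path. On the computed path, the transition state comes at 38% of the stretch of the path in which the bonds change. Judged by how far the bond changes have come, the transition state is early. Reaching this crest takes a barrier in electronic energy above the complex of the two partners at B3LYP-D3(BJ)/def2-SVP in the gas phase that comes to 9.6 kcal/mol. Right beside it stands a barrier in electronic energy above the complex of the two partners at ωB97M-V/def2-TZVP//B3LYP-D3(BJ)/def2-SVP in the gas phase that comes to 11.5 kcal/mol.

The second question concerns the two new bonds, taken one at a time. Each of them has a midpoint of its own on the path, and those two places can be laid side by side. C9-C8 is half changed at 55% of the stretch of the path in which the bonds change, and S7-C1 is half changed at 52% of that stretch. Along the path the bonds change in one stage.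

What remains is the closing part of the stretch, where the lengths and bond orders of C9-C8 and S7-C1 can be set against those at its start. Along the computed path, 99% into the stretch of the path in which the bonds change, the electronic energy at B3LYP-D3(BJ)/def2-SVP in the gas phase stands at 26.7 kcal/mol below the complex of the two partners; C9-C8 is 1.55 Å long (bond order 0.94), S7-C1 is 2.06 Å long (0.88). The point at 99% of that stretch is not the path's end: its energy stands 7.0 kcal/mol above the minimum at the product end of the path. The step has a -33.7 kcal/mol reaction energy in electronic energy between the minima at the two ends of the path at B3LYP-D3(BJ)/def2-SVP in the gas phase. For steps of this kind the more reliable ωB97M-V/def2-TZVP puts the reaction energy about 10 kcal/mol lower than B3LYP-D3(BJ)/def2-SVP does, which would make it about -44 kcal/mol for this step.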